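`c1coc([C:3]([CH2:7][CH2:4][CH:1]=[CH2:2])=[CH2:5])c1`

Look at the ring of atoms in which the bonds change: C2, C1, C4, C7, C3 and C5. At the saddle point these reacting atoms form a ring of six atoms, and its shape is a boat. Let me walk you round it, starting from the reactant `c1coc([C:3]([CH2:7][CH2:4][CH:1]=[CH2:2])=[CH2:5])c1`.

What is bonded to what? C3 carries the furyl group and a double bond to the methylene end C5. C3 is also joined to C7, C7 to C4, C4 to C1, and C1 holds a double bond to the methylene end C2. So you have two alkene units linked by a chain of two saturated carbons.

Which bonds must change to reach `c1coc([C:3](=[CH2:7])[CH2:5][CH2:2][CH:1]=[CH2:4])c1`? C2-C5 forms. C4-C7 breaks. C1-C4 rises to a double bond, and so does C7-C3. C2-C1 drops to a single bond, and C3-C5 does likewise. Now strip the labels from both sides and compare. What do you find? The same molecule, `C=CCCC(=C)c1ccco1`, with the furyl group still on C3; only the labels tell you that anything happened.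

One set of structures is used throughout: the saddle point and the minima on both sides were optimised once, and each further level is a single point on them. A word on conventions: the level is B3LYP-D3(BJ)/def2-SVP in the gas phase and the energies are given in electronic energy, unless something else is named; a barrier is counted from the reactant at its lowest located minimum.

Here is what is open. How high is the barrier? And what does the number do when you go from the level of the geometries to each of the three others?

Take the shifts one level at a time. With the other dispersion-corrected level of the same basis set, in electronic energy in the gas phase, the change from B3LYP-D3(BJ)/def2-SVP to PBE0-D3(BJ)/def2-SVP//B3LYP-D3(BJ)/def2-SVP raises the barrier, counted from the reactant at its lowest located minimum, by 2.0 kcal/mol. What about the next level? There, in electronic energy in the gas phase, the change from B3LYP-D3(BJ)/def2-SVP to M06-2X/6-31G(d)//B3LYP-D3(BJ)/def2-SVP raises the barrier, counted from the reactant at its lowest located minimum, by 4.4 kcal/mol. And for the remaining one, in electronic energy in the gas phase, the change from B3LYP-D3(BJ)/def2-SVP to M06-2X/6-311+G(d,p)//B3LYP-D3(BJ)/def2-SVP raises the barrier, counted from the reactant at its lowest located minimum, by 3.7 kcal/mol.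

Now the barriers themselves, in that order. For the level of the geometries, the calculation finds a 38.2 kcal/mol barrier in electronic energy above the reactant at its lowest located minimum at B3LYP-D3(BJ)/def2-SVP in the gas phase. Next you have a 40.2 kcal/mol barrier in electronic energy above the reactant at its lowest located minimum at PBE0-D3(BJ)/def2-SVP//B3LYP-D3(BJ)/def2-SVP in the gas phase. After that comes a 42.6 kcal/mol barrier in electronic energy above the reactant at its lowest located minimum at M06-2X/6-31G(d)//B3LYP-D3(BJ)/def2-SVP in the gas phase. The list closes with a 41.9 kcal/mol barrier in electronic energy above the reactant at its lowest located minimum at M06-2X/6-311+G(d,p)//B3LYP-D3(BJ)/def2-SVP in the gas phase.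

And the energy of reaction, given that both sides are one and the same molecule? The computed value is a 0.0 kcal/mol reaction energy in electronic energy between the separate, relaxed molecules of the two sides at B3LYP-D3(BJ)/def2-SVP in the gas phase.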